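`CO[B:8](OC)[CH2:6][CH:1]=[CH2:5].c1coc([CH:9]=[O:2])n1`

To make: C5-C9 and B8-O2. To break: C6-B8. All three sit in this reaction: `CO[B:8](OC)[CH2:6][CH:1]=[CH2:5].c1coc([CH:9]=[O:2])n1>>CO[B:8](OC)[O:2][C@@H:9](c1ncco1)[CH2:5][CH:1]=[CH2:6]`. The step drawn here, read from left to right, is an allylboration of an aldehyde.

Note to self: take the left side one molecule at a time. The boron partner is dimethyl allylboronate. B8 has three neighbours as drawn, the oxygens of two methoxy groups and C6. C6 is a methylene carbon joined to C1, C1 carries one hydrogen, and C5 is the terminal methylene carbon at the other end of the C1-C5 double bond. The other partner is an aldehyde on a five-membered oxazole ring. C9 is the formyl carbon: it carries one hydrogen, is double-bonded to O2, and has its remaining bond to the ring carbon that stands between the ring oxygen and the ring nitrogen.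

Careful with the ends of the chain: boron holds C6 on the left, but the carbon that bonds to C9 is C5, not C6. Along the chain, C5-C1 drops to a single bond and C1-C6 rises to a double bond. At the aldehyde, O2-C9 drops to a single bond, and O2 bonds to B8. Tracing B8, C6, C1, C5, C9 and O2 gives the ring of six atoms at the saddle point, a boat.

In the product, C9 is a stereocentre carrying hydrogen, the oxazole ring, O2 and C5, and B8 carries three oxygens: O2 and those of the two methoxy groups.

Both barriers are electronic energies in the gas phase, counted from the separated molecules, on geometries from B3LYP-D3(BJ)/def2-SVP. +7.7 kcal/mol: by so much this step's barrier moves from B3LYP-D3(BJ)/def2-SVP, 3.2 kcal/mol, to ωB97M-V/def2-TZVP, 10.9 kcal/mol. In its class, 70 steps computed alike, the same change comes to +7.0 kcal/mol in the median and to between +5.5 kcal/mol and +8.9 kcal/mol in eight of ten: this step lies inside that span. What to allow for on a next step of this class computed alike: 1.9 kcal/mol around the barrier at B3LYP-D3(BJ)/def2-SVP with the class's median added, as in eight of ten or more of these steps. On this step itself 3.2 kcal/mol with the median added gives 10.2 kcal/mol, 0.7 kcal/mol from the 10.9 kcal/mol at ωB97M-V/def2-TZVP: within that allowance; with nothing added the two barriers lie 7.7 kcal/mol apart; this step is one of the 70 steps counted.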